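`C[n:2]1[n:8][n:1][c:9](-c2ccc(-c3cccc(C#N)c3)o2)[n:6]1`

Start with the substituents as drawn. A methyl group sits on N2, and C9, the only carbon of the five-membered ring, carries a furan ring, which in turn bears a phenyl ring with a cyano group. N8 and N1 carry no substituent, and N6 stands between N2 and C9. The ring atoms run N2, N8, N1, C9, N6 and back to N2. The reaction as drawn is `C[n:2]1[n:8][n:1][c:9](-c2ccc(-c3cccc(C#N)c3)o2)[n:6]1>>C[N-:2][N+:6]#[C:9]c1ccc(-c2cccc(C#N)c2)o1.[N:8]#[N:1]`. The step drawn here, read from left to right, is a loss of dinitrogen from a 2,5-disubstituted tetrazole to a nitrile imine.

Two bonds break, C9-N1 and N2-N8, and the ring opens. N8 and N1 leave as dinitrogen. N2, N6 and C9 remain as a chain on the furan ring, drawn with a triple bond between N6 and C9, a positive charge on N6 and a negative charge on N2, which keeps the methyl group.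

The forecaster reasoned that N2-N8 would be weaker than C9-N1. Conjugation with the furan ring should make C9 reluctant to release its bond, and the forecaster concluded that N2-N8 would change before C9-N1. The forecaster judged that the products would lie above the reactant, and it expected a costly barrier. The forecaster thought that the methyl group and the conjugation on C9 would ease that cost. The forecaster pictured a central transition state. The path should run in one stage, with a single transition state and no intermediate.

The computed path can now be followed. Throughout, energies are given in electronic energy at B3LYP-D3(BJ)/def2-SVP in the gas phase, unless something else is named, and a barrier is counted from the minimum at the reactant end of the path. Likewise, by bond order is meant the Wiberg bond order in the IAO basis, by charge the IAO charge.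

The atoms to watch are C9, N1, N2 and N8: at 51% of the stretch of the path in which the bonds change the electronic energy at B3LYP-D3(BJ)/def2-SVP in the gas phase is 43.7 kcal/mol above the minimum at the reactant end of the path, with C9-N1 at 1.76 Å (bond order 0.59), N2-N8 at 2.09 Å (0.39).

Where does the transition state lie? The transition state lies at 54% of the stretch of the path in which the bonds change. The blind forecast that the transition state would be central does not hold: the two breaking bonds have made 67% of their change in bond order at the transition state, on average: by that measure (under 40% early, over 60% late) it is late; where it lies on the way, in per cent of the stretch, is another measure.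

How high is that saddle point? Its climb comes out as a barrier of 52.1 kcal/mol in electronic energy above the minimum at the reactant end of the path at ωB97M-V/def2-TZVP//B3LYP-D3(BJ)/def2-SVP in the gas phase. Beside it stands a barrier of 43.9 kcal/mol in electronic energy above the minimum at the reactant end of the path at B3LYP-D3(BJ)/def2-SVP in the gas phase. The blind forecast of 40.0 kcal/mol for the barrier in electronic energy above the minimum at the reactant end of the path at B3LYP-D3(BJ)/def2-SVP in the gas phase lies 3.9 kcal/mol under the calculated value.

Do the two breaking bonds change together or one after the other? The blind forecast that N2-N8 would change before C9-N1 along the path has the numbers leaning for it: the lengths and bond orders just before the transition state put N2-N8 ahead, though not by enough on every measure for a firm call.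

On the profile as a whole, the forecast that the path would run in one stage holds: the path has a single stage.

Past the saddle point, attention returns to C9-N1 and N2-N8: at 98% of the stretch of the path in which the bonds change the electronic energy at B3LYP-D3(BJ)/def2-SVP in the gas phase is 30.7 kcal/mol above the minimum at the reactant end of the path, with C9-N1 at 2.40 Å (bond order 0.08), N2-N8 at 2.54 Å (0.08). The point at 98% of that stretch is not the path's end: its energy stands 8.7 kcal/mol above the minimum at the product end of the path. The step as a whole has a reaction energy in electronic energy between the minima at the two ends of the path at B3LYP-D3(BJ)/def2-SVP in the gas phase that comes to 22.0 kcal/mol.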